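`CC(C)(C)[C:5]1=[C:3](C(F)(F)F)[C:10](=[O:8])[C:9](=[O:1])[O:2]1`

Two bonds have to break, O2-C9 and C9-C10, and no new bond forms between atoms that were apart: `CC(C)(C)[C:5]1=[C:3](C(F)(F)F)[C:10](=[O:8])[C:9](=[O:1])[O:2]1>>CC(C)(C)[C:5]([C:3](C(F)(F)F)=[C:10]=[O:8])=[O:2].[C-:9]#[O+:1]`. The step drawn here, read from left to right, is a loss of carbon monoxide from a furan-2,3-dione to an alpha-oxoketene.

What are you looking at on the left? It is one molecule with a five-membered ring, and you can walk round that ring with me: O2, C5, C3, C10, C9, and back to O2. Which of these atoms carry something beyond the ring? C5 bears a tert-butyl group and is joined by a double bond to C3, and C3 bears a trifluoromethyl group. C10 and C9 are both carbonyl carbons, C10 with O8 and C9 with O1, and they stand next to each other in the ring. O2 is the ring oxygen, bonded to C5 on one side and to C9 on the other.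

Now, where do the two breaking bonds meet? They meet at C9, and O1 is the one partner it keeps. C9-O1 rises to a triple bond, and that pair leaves as carbon monoxide.

What is left of the ring? You now have an open chain. C5-O2 rises to a double bond, which gives a ketone at C5. C3-C5 drops to a single bond, and C10-C3 rises to a double bond. The ketene unit is the new feature: C3, with its trifluoromethyl group, is double-bonded to C10, and C10 carries O8.

And the charges as drawn? Carbon monoxide has a formal minus charge on C9 and a formal plus charge on O1, and the ketene carries none.

Both barriers are electronic energies in the gas phase, counted from the reactant at its lowest located minimum, on geometries from B3LYP-D3(BJ)/def2-SVP. This step's barrier is 33.1 kcal/mol at M06-2X/def2-TZVP and 32.3 kcal/mol at ωB97M-V/def2-TZVP: it moves by -0.8 kcal/mol. Of its class 219 steps are computed alike: for them that move has a median of -1.0 kcal/mol, and eight of ten lie between -1.5 kcal/mol and -0.4 kcal/mol: this step lies inside that span. In eight of ten or more of these steps the class's median, added to the barrier at M06-2X/def2-TZVP, gave the barrier at ωB97M-V/def2-TZVP to within 0.6 kcal/mol: on a next step of the class computed alike allow for that much. For this step too the sum came within the allowance: 32.1 kcal/mol, 0.2 kcal/mol from its barrier at ωB97M-V/def2-TZVP.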